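How high is the barrier in `[cH:7]1[cH:10][cH:8][n:3][n:5][cH:1]1.N#CC[CH:6]=[CH2:9]>>N#CC[C@H:6]1[C@@H:1]2[CH:7]=[CH:10][C@@H:8]([N:3]=[N:5]2)[CH2:9]1`, and what does its transition state look like?

Seeing the two structures, the forecaster thought that the six-membered ring would serve as a four-carbon diene through C1, C7, C10 and C8, with C6 and C9 as the two-carbon component.

As drawn, from left to right, this step is a Diels-Alder reaction of an azine with an alkene or allene.

Partner A is `[cH:7]1[cH:10][cH:8][n:3][n:5][cH:1]1`, which bears C1, N3, N5, C7, C8 and C10, and partner B is `[CH2:9]=[CH:6]CC#N`, which bears C6 and C9.

Let us read the drawing atom by atom before going on. In partner A the nitrogens N3 and N5 are neighbours, C1 is bonded to N5, and C8 is bonded to N3. C7 and C10 complete the ring between C1 and C8. In partner B the double bond joins C6 and C9; C9 is a bare methylene end, and C6 carries the cyanomethyl group. Two bonds form, C8-C9 and C1-C6. In the product N3 and N5 bridge C1 and C8 as an azo unit, C7-C10 is drawn as a double bond, and C6-C9 has dropped to a single bond.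

From there the forecaster reasoned toward the barrier. It expected partner A to give up the stabilization of its aromatic ring on the way to the transition state. It reasoned that the cyanomethyl group of partner B would polarize the double bond only weakly, since that group would not conjugate directly with it. The forecaster concluded that neither partner would provide much electronic push or pull, and that the barrier should stand clearly above that of a typical addition of a diene to an alkene.

The forecaster argued that the two forming bonds should be somewhat unequal. C1 and C8 should be electronically similar, with a nitrogen beside each. The asymmetry would then have to come from partner B. The forecaster reasoned that the more exposed C9 should approach more closely than the substituted C6, which would make C8-C9 the shorter forming bond and C1-C6 the longer.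

The forecaster judged that trading the ring's stabilization for two sigma bonds and a bicyclic azo product should not run strongly downhill. It expected a central transition state from this.

Now to the calculation, and to the geometry of its saddle point. The optimised structure has C8-C9 measuring 2.08 Å at the transition state. The forecast of 2.18 Å for C8-C9 proved 0.10 Å too long, which counts as a hit. At the other new link, the calculation has C1-C6 measuring 2.16 Å. The forecast of 2.32 Å for C1-C6 proved 0.16 Å too long. C1-C6 at the transition state, 2.16 Å, is longer than C8-C9, 2.08 Å. For scale, the path ends with C8-C9 measuring 1.56 Å at the product end of the path and C1-C6 measuring 1.57 Å.

Bond orders come next, and the charges are IAO charges and the bond orders are of Wiberg's kind, in the IAO basis, at B3LYP-D3(BJ)/def2-SVP. The forming bonds show a C8-C9 bond order of 0.45 at the transition state and a C1-C6 bond order of 0.41. C8-C9 has covered 47% of the way to its product bond order, and C1-C6 has covered 43% of the way to its product bond order. The two forming bonds have made 45% of their change in bond order on average. The blind forecast that the transition state would be central holds: this is a central transition state. At the transition state, C8-C9 and C1-C6 are about equally far along, with a synchronicity of 0.95 at the transition state. Along the path the bonds change in one stage.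

The old bonds deserve a look as well. Inside partner A there are an N3-N5 bond order of 1.66 at the transition state and a C7-C10 bond order of 1.63. The two carbon-nitrogen links of the ring carry a C8-N3 bond order of 1.21 and an N5-C1 bond order of 1.22. In partner B there is a C9-C6 bond order of 1.44. As for charge, partner A has taken up 0.05 e of charge at the transition state, and partner B has given up 0.05 e of charge at the transition state.

That leaves the climb itself, which was your first question. The setting, unless another is named: electronic energy, PBE0-D3(BJ)/def2-TZVP//B3LYP-D3(BJ)/def2-SVP, the gas phase, with a barrier measured from the complex of the two partners. A useful way in is to ask what each partner pays to reach its shape at the transition state. The electronic distortion energy of partner B at B3LYP-D3(BJ)/def2-SVP in the gas phase, 15.4 kcal/mol, is smaller than that of partner A, 26.4 kcal/mol. The 26.4 kcal/mol of electronic energy to distort partner A, the 15.4 kcal/mol of electronic energy to distort partner B and the electronic interaction energy of -19.3 kcal/mol between them add up to the barrier of 22.5 kcal/mol in electronic energy above the separated molecules at B3LYP-D3(BJ)/def2-SVP in the gas phase. The step as a whole comes with a -9.3 kcal/mol reaction energy at PBE0-D3(BJ)/def2-TZVP//B3LYP-D3(BJ)/def2-SVP in the gas phase, in electronic energy, between the minima at the two ends of the path. The height you asked about comes out as a barrier of 27.4 kcal/mol at PBE0-D3(BJ)/def2-TZVP//B3LYP-D3(BJ)/def2-SVP in the gas phase, in electronic energy, above the complex of the two partners. The blind forecast of 32.0 kcal/mol for the barrier in electronic energy above the complex of the two partners at PBE0-D3(BJ)/def2-TZVP//B3LYP-D3(BJ)/def2-SVP in the gas phase proved 4.6 kcal/mol too high.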